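Which bonds are made and broken in `COC(OC)[CH2:5][C:1]Cl>>COC(OC)/[CH:5]=[CH:1]\Cl`, and what does the calculation give for this step and for a further one of its class?

The step drawn here, read from left to right, is a 1,2-shift of hydrogen in a singlet carbene.

H5-C1 is the bond to be made and H5-C5 the bond to be broken: H5 passes from C5 to C1. C5-C1 rises to a double bond. The reactant `COC([CH2:5][C:1]Cl)OC` is a carbene bearing chlorine: C1 has two neighbours, the chlorine and C5, and carries no hydrogen. C5 is a methylene carbon, with H5, one further hydrogen and the acetal carbon, which bears two methoxy groups. The product `COC(/[CH:5]=[CH:1]\Cl)OC` is a vinyl chloride with a dimethyl acetal on its other alkene carbon. In it C1 has three neighbours, the chlorine, the former H5 and C5, and C5 has three as well: its one hydrogen, the acetal carbon and C1. As drawn, the chlorine on C1 and the acetal carbon on C5 stand cis across the double bond.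

The two levels differ in how the energy is computed, not in the structures: the geometries are those of B3LYP-D3(BJ)/def2-SVP; each reaction energy is taken between the reactant and the product, each at its lowest located minimum; the energies are electronic, in the gas phase. The reaction energy of this step is -59.5 kcal/mol at M06-2X/def2-TZVP, -57.4 kcal/mol at ωB97M-V/def2-TZVP; the shift is +2.1 kcal/mol. Over 117 counted steps of this class, the same change of level shifts the reaction energy by +2.5 kcal/mol in the median, by +1.8 kcal/mol to +3.1 kcal/mol in eight of ten; among those counted, this step lies inside that span. For a further step in this class, add 2.5 kcal/mol to its reaction energy at M06-2X/def2-TZVP to estimate the one at ωB97M-V/def2-TZVP, allowing 0.7 kcal/mol, as far as that span reaches from the median; what the margin covers is the shift's spread among the counted steps, not the error of either level. This step by the rule: -59.5 kcal/mol plus 2.5 kcal/mol comes to -57.0 kcal/mol; at ωB97M-V/def2-TZVP the calculation gives -57.4 kcal/mol, a gap of 0.4 kcal/mol, inside the margin.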